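`O=[c:9]1[o:7][n:4][c:3](-[c:1]2cccc(-c3ccc(Br)cc3)c2)[o:8]1`

Notes to self on this ring. C3 carries the aryl group through C1 and is bonded to N4 and O8 in a five-membered ring. C9 is bonded to O7 and O8 in that ring and also carries the exocyclic carbonyl oxygen. N4 and O7 are bonded to each other. The aryl ring at C1 has a second aryl ring in the meta position, and that second ring bears bromine para to the link.

Drawn out, the reaction is `O=[c:9]1[o:7][n:4][c:3](-[c:1]2cccc(-c3ccc(Br)cc3)c2)[o:8]1>>O=[C:9]=[O:7].Brc1ccc(-c2ccc[c:1]([N:4]=[C:3]=[O:8])c2)cc1`.

As drawn, from left to right, this step is a loss of carbon dioxide from a dioxazolone to an isocyanate (the Lossen type).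

Three bonds break: C1-C3, N4-O7 and C9-O8. One forms: C1-N4. C3-O8 rises to a double bond, and O7-C9 rises to a double bond. So C1 moves from C3 to N4, and C9 leaves with O7 and its carbonyl oxygen as carbon dioxide.

From these structures the forecaster reasoned that the weak nitrogen-oxygen bond would be the trigger. It reasoned that the pull of expelling carbon dioxide would lower the cost of breaking the second ring bond. The forecaster judged that the remote bromine would barely perturb the electron density at C1. The aryl shift was expected to go with the ease typical of a migration to an electron-poor nitrogen. For the whole step, the forecaster expected a strongly downhill result. It reasoned that the isocyanate would gain from its two strong cumulated double bonds. It thought the release of carbon dioxide would add further.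

Now the height of the climb. Unless something else is named, an energy here is an electronic energy at ωB97M-V/def2-TZVP on geometries from B3LYP-D3(BJ)/def2-SVP in the gas phase, and a barrier is counted from the reactant at its lowest located minimum. For this step the calculation gives a 45.0 kcal/mol barrier in electronic energy above the reactant at its lowest located minimum at ωB97M-V/def2-TZVP//B3LYP-D3(BJ)/def2-SVP in the gas phase. The blind forecast of 33.0 kcal/mol for the barrier in electronic energy above the reactant at its lowest located minimum at ωB97M-V/def2-TZVP//B3LYP-D3(BJ)/def2-SVP in the gas phase came out 12.0 kcal/mol too low.

Next, the other kinds of energy, one at a time. With zero-point energy included, the step shows a 41.7 kcal/mol barrier in electronic energy with zero-point energy above the reactant at its lowest located minimum at ωB97M-V/def2-TZVP//B3LYP-D3(BJ)/def2-SVP in the gas phase. Enthalpy comes next, as a 42.5 kcal/mol barrier in enthalpy above the reactant at its lowest located minimum at ωB97M-V/def2-TZVP//B3LYP-D3(BJ)/def2-SVP in the gas phase. The harmonic treatment of free energy brings a 40.2 kcal/mol barrier in free energy (harmonic, 1 atm) above the reactant at its lowest located minimum at ωB97M-V/def2-TZVP//B3LYP-D3(BJ)/def2-SVP in the gas phase.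

Low modes after Grimme: each vibration's entropy lies between that of a harmonic oscillator and that of a free rotor, the softer the vibration the closer to the rotor, while zero-point energy and enthalpy stay harmonic.

That treatment gives a 40.7 kcal/mol barrier in free energy (low modes after Grimme, 1 atm) above the reactant at its lowest located minimum at ωB97M-V/def2-TZVP//B3LYP-D3(BJ)/def2-SVP in the gas phase. On to the standard state. The harmonic count there stands at a 40.2 kcal/mol barrier in free energy (harmonic, 1 M) above the reactant at its lowest located minimum at ωB97M-V/def2-TZVP//B3LYP-D3(BJ)/def2-SVP in the gas phase. The low-mode count there comes to a 40.7 kcal/mol barrier in free energy (low modes after Grimme, 1 M) above the reactant at its lowest located minimum at ωB97M-V/def2-TZVP//B3LYP-D3(BJ)/def2-SVP in the gas phase.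

One more question is where the count starts. A second zero offers a 45.0 kcal/mol barrier in electronic energy above the minimum at the reactant end of the path at ωB97M-V/def2-TZVP//B3LYP-D3(BJ)/def2-SVP in the gas phase.

Last, where the step leads. The step has a reaction energy in electronic energy between the minima at the two ends of the path at B3LYP-D3(BJ)/def2-SVP in the gas phase that comes to -44.1 kcal/mol. The path shows a reaction energy in electronic energy between the minima at the two ends of the path at ωB97M-V/def2-TZVP//B3LYP-D3(BJ)/def2-SVP in the gas phase that comes to -39.9 kcal/mol. The calculation also reports a reaction energy in electronic energy between the separate, relaxed molecules of the two sides at ωB97M-V/def2-TZVP//B3LYP-D3(BJ)/def2-SVP in the gas phase that comes to -38.0 kcal/mol. The blind forecast of -58.0 kcal/mol for the reaction energy in electronic energy between the separate, relaxed molecules of the two sides at ωB97M-V/def2-TZVP//B3LYP-D3(BJ)/def2-SVP in the gas phase came out 20.0 kcal/mol too low.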